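`C[C:2](C)=[N+:8]=[N-:4].C/[CH:7]=[CH:9]/C`

What does exchanging the methyl group on C9 of `C/[CH:7]=[CH:9]/C` for the formyl group of `C/[CH:7]=[CH:9]/C=O` do to the addition of `C[C:2](C)=[N+:8]=[N-:4]`, to its barrier and to its transition state? The ring of atoms in which the bonds change has five members, running C2, N8, N4, C9, C7 and back to C2. Two bonds form, C2-C7 and N4-C9, while C2-N8 and C7-C9 each drop to a single bond. The exchanged group sits directly on C9, an atom of this ring that receives the new bond to N4; its neighbour C7 keeps a methyl group in both members, and C2 carries two methyl groups. How much does the barrier answer to this one exchange, which of the new bonds responds at the transition state, and where does charge appear on the ring atoms?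

For the energies, barriers are counted from the separated molecules; unless something else is named they are given in electronic energy, in the gas phase, at ωB97M-V/def2-TZVP//B3LYP-D3(BJ)/def2-SVP. In the calculation, going from the methyl member to the formyl member lowers the barrier in electronic energy above the separated molecules at ωB97M-V/def2-TZVP//B3LYP-D3(BJ)/def2-SVP in the gas phase by 8.0 kcal/mol, from 15.3 kcal/mol to 7.3 kcal/mol.

By bond order is meant the Wiberg bond order in the IAO basis, by charge the IAO charge, at B3LYP-D3(BJ)/def2-SVP. Both transition states can now be read bond by bond, and the transition state is early in both members. The exchange sits on C9, and the bond ending there is N4-C9. The share of its change in bond order that N4-C9 has made at the transition state of the formyl member, 21%, is smaller than that at the transition state of the methyl member, 31%. The other new bond, C2-C7, ends on the neighbouring carbon C7. The share of its change in bond order that C2-C7 has made at the transition state of the methyl member, 34%, is smaller than that at the transition state of the formyl member, 40%. How do the two bonds stand against each other inside each member? Here at the transition state of the methyl member, C2-C7 and N4-C9 are about equally far along, and C2-C7 is further along than N4-C9 at the transition state of the formyl member.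

Both members end in a five-membered ring, `C[C@@H]1[C@@H](C)N=NC1(C)C` and `C[C@@H]1[C@@H](C=O)N=NC1(C)C`. Computed for the whole step, the reaction energy in electronic energy between the separate, relaxed molecules of the two sides at ωB97M-V/def2-TZVP//B3LYP-D3(BJ)/def2-SVP in the gas phase for the methyl member, -42.9 kcal/mol, is lower than that for the formyl member, -37.7 kcal/mol.

Charges are the next thing to compare, beginning with C9, the atom that carries the exchanged group. The charge on C9 at the transition state of the formyl member, -0.25 e, is more negative than that at the transition state of the methyl member, -0.14 e. On N4, the atom joining C9, the charge on N4 at the transition state of the formyl member, -0.07 e, is more positive than that at the transition state of the methyl member, -0.12 e. At C2, the carbon that bears two methyl groups, the charge on C2 at the transition state of the methyl member, 0.03 e, and that at the transition state of the formyl member, 0.04 e, are about the same. One ring carbon remains, C7. The charge on C7 at the transition state of the methyl member, -0.15 e, is more negative than that at the transition state of the formyl member, -0.09 e. Does the charge on C7 go along with the barrier here? In this pair the lower barrier in electronic energy above the separated molecules at ωB97M-V/def2-TZVP//B3LYP-D3(BJ)/def2-SVP in the gas phase goes with the less negative charge on C7 at the transition state.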